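The (methoxycarbonyl)methyl member: `COC(=O)C[C:8]#[N+:3][S-:2].c1cc([CH:7]=[CH2:5])cs1>>COC(=O)C[C:8]1=[N:3][S:2][CH2:5][C@H:7]1c1ccsc1`. The propyl member: `CCC[C:8]#[N+:3][S-:2].c1cc([CH:7]=[CH2:5])cs1>>CCC[C:8]1=[N:3][S:2][CH2:5][C@@H:7]1c1ccsc1`. One class holds both reactions shown: taken from left to right as drawn, either one is a 1,3-dipolar cycloaddition of a nitrile sulfide to an alkene.

The same alkene is on the left-hand side of both reactions, `c1cc([CH:7]=[CH2:5])cs1`: its carbon-carbon double bond joins C7 and C5, C7 carries a thiophene ring, and C5 is a methylene end. The second partner in each reaction is a nitrile sulfide with the atom chain C8, N3, S2, in which C8 is triply bonded to N3, N3 bears a formal positive charge and S2 a formal negative charge. This partner is `COC(=O)C[C:8]#[N+:3][S-:2]` in the (methoxycarbonyl)methyl member and `CCC[C:8]#[N+:3][S-:2]` in the propyl member. The right-hand side of each reaction is one molecule: `COC(=O)C[C:8]1=[N:3][S:2][CH2:5][C@H:7]1c1ccsc1` in the (methoxycarbonyl)methyl member, `CCC[C:8]1=[N:3][S:2][CH2:5][C@@H:7]1c1ccsc1` in the propyl member. Each of these molecules holds a ring of five atoms. In both reactions, two bonds form, C8-C7 and S2-C5. C7-C5 drops to a single bond. C8-N3, triple on the left-hand side, is a double bond on the right-hand side, and the formal charges on N3 and S2 are gone. The one changed group sits on C8, an atom whose bonds change, on both sides of each reaction. In the (methoxycarbonyl)methyl member it is a methylene carrying a methyl ester, with the ester function one carbon away from C8. In the propyl member it is an unbranched chain of three carbons.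

Reactants and products keep their gas-phase structures, and the solvent model is applied to these in a single-point calculation; a reaction energy is, for both members, the difference between the separate, relaxed molecules of the two sides, left-hand side subtracted from right-hand side; what is compared throughout is the electronic reaction energy at B3LYP-D3(BJ)/def2-SVP; reaction energies are ranked with their signs, the more negative being the lower, and not ranked at 1.0 kcal/mol or less apart. The (methoxycarbonyl)methyl member's reaction energy in the gas phase amounts to -46.7 kcal/mol, the propyl member's to -41.8 kcal/mol; the (methoxycarbonyl)methyl member's reaction energy is the lower of the two, by 4.9 kcal/mol. In a conductor-like polarizable continuum model of toluene, -44.8 kcal/mol is computed as the reaction energy of the (methoxycarbonyl)methyl member, -39.8 kcal/mol as that of the propyl member: the (methoxycarbonyl)methyl member is lower in reaction energy by 5.0 kcal/mol. Run the propyl member's reaction forwards and the (methoxycarbonyl)methyl member's backwards, on paper: the energy of that exchange is the propyl member's reaction energy less the (methoxycarbonyl)methyl member's. The (methoxycarbonyl)methyl member's reaction energy shifts by +1.9 kcal/mol between the gas phase and the conductor-like model of toluene; the propyl member's shifts by +2.0 kcal/mol; with its sign, the difference is +4.9 kcal/mol before and +5.0 kcal/mol after the change, 0.1 kcal/mol apart. In this class, where 1,131 pairs of 621 reactions are counted, this change of medium shifts a reaction energy by 1.4 kcal/mol and the difference within a pair by 0.4 kcal/mol, median sizes; in eight pairs out of ten the difference changes by at most 0.8 kcal/mol; 879 pairs can be ranked in the gas phase, and in the conductor-like model of toluene the ranking is unchanged in 854, reversed in 1 and lost, as too close, in 24; that count includes this pair. On a further pair from this class, take the difference in the conductor-like model of toluene to be its value in the gas phase: within 0.8 kcal/mol of that value eight times out of ten; of the 879 ranked pairs the ranking survives in 854; single reaction energies are shifted at least twice as much, 1.4 kcal/mol against 0.4 kcal/mol in the median; the 0.8 kcal/mol reflects how the differences scatter, not how accurate the continuum model is. Held against that rule, this pair's difference changes by 0.1 kcal/mol, within the rule's 0.8 kcal/mol; in the gas phase as in the conductor-like model of toluene, the lower reaction energy belongs to the (methoxycarbonyl)methyl member.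

How often such an estimate holds was counted on some computed cases of the class; for further cases it may hold less often.

B3LYP-D3(BJ)/def2-SVP puts the gas-phase reaction energies too high: on the same geometries ωB97M-V/def2-TZVP gives -53.8 kcal/mol for the (methoxycarbonyl)methyl member and -49.2 kcal/mol for the propyl member.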